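Start with what all four paths share, class. The partners are the same each time: the diene `F[C:3]([CH:2]=[CH2:4])=[CH2:6]` and the alkene `CO/[CH:8]=[CH:1]/C=O`. Two bonds form on every path, and at the transition state the reacting atoms make a ring of six atoms. In the same step C2-C3 rises to a double bond, while C4-C2, C3-C6 and C8-C1 each drop to a single bond.

So where do the paths part? Look at the ends of each molecule. The diene ends in C4, joined to C2, and in C6, joined to C3, the carbon that bears fluorine. On the alkene, C8 carries the methoxy group and C1 carries the aldehyde group. Two pairings are open to you. In the meta pairing, C4-C8 and C6-C1 form: `F[C:3]([CH:2]=[CH2:4])=[CH2:6].CO/[CH:8]=[CH:1]/C=O>>CO[C@@H:8]1[CH2:4][CH:2]=[C:3](F)[CH2:6][C@H:1]1C=O`. In the para pairing, C4-C1 and C6-C8 form: `F[C:3]([CH:2]=[CH2:4])=[CH2:6].CO/[CH:8]=[CH:1]/C=O>>CO[C@@H:8]1[CH2:6][C:3](F)=[CH:2][CH2:4][C@H:1]1C=O`. Each pairing then goes by two names, exo and endo, with the same bonds and the same drawn product under both.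

That leaves three questions. How far has each new bond come at its transition state? How high is each barrier? Can the calculation tell the four paths apart?

Take them in turn, with one convention in hand: bond orders are Wiberg bond orders in the IAO basis, at B3LYP-D3(BJ)/def2-SVP. Begin with exo meta, where the optimised structure has lengths of 1.98 Å for C4-C8 and 2.42 Å for C6-C1 at the transition state of the exo meta path. C4-C8 has made 51% of its change in bond order, and C6-C1 has made 31% of its change in bond order. Turn to exo para, and you find lengths of 2.52 Å for C4-C1 and 1.95 Å for C6-C8 at the transition state of the exo para path. C4-C1 has made 27% of its change in bond order, and C6-C8 has made 53% of its change in bond order. Now endo meta, which has lengths of 2.09 Å for C4-C8 and 2.35 Å for C6-C1 at the transition state of the endo meta path. C4-C8 has made 45% of its change in bond order, and C6-C1 has made 31% of its change in bond order. Endo para shows lengths of 2.36 Å for C4-C1 and 2.12 Å for C6-C8 at the transition state of the endo para path. C4-C1 has made 30% of its change in bond order, and C6-C8 has made 44% of its change in bond order.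

How high are the barriers, then? One more convention: what follows is electronic energy at ωB97M-V/def2-TZVP on geometries from B3LYP-D3(BJ)/def2-SVP in the gas phase wherever nothing else is named, with each barrier counted from the separated molecules. Taking the paths in the order you met them, the calculation gives a 26.0 kcal/mol barrier in electronic energy above the separated molecules at ωB97M-V/def2-TZVP//B3LYP-D3(BJ)/def2-SVP in the gas phase on the exo meta path. Next comes a 25.0 kcal/mol barrier in electronic energy above the separated molecules at ωB97M-V/def2-TZVP//B3LYP-D3(BJ)/def2-SVP in the gas phase on the exo para path. The third structure shows a 24.9 kcal/mol barrier in electronic energy above the separated molecules at ωB97M-V/def2-TZVP//B3LYP-D3(BJ)/def2-SVP in the gas phase on the endo meta path. The fourth has a 24.0 kcal/mol barrier in electronic energy above the separated molecules at ωB97M-V/def2-TZVP//B3LYP-D3(BJ)/def2-SVP in the gas phase on the endo para path. Across the series you have a range of 2.0 kcal/mol between the lowest and the highest value of the barrier in electronic energy above the separated molecules at ωB97M-V/def2-TZVP//B3LYP-D3(BJ)/def2-SVP in the gas phase in the series.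

Can you name a winner? Set the two endo paths side by side: the barrier in electronic energy above the separated molecules at ωB97M-V/def2-TZVP//B3LYP-D3(BJ)/def2-SVP in the gas phase of the endo para path and that of the endo meta path lie 0.9 kcal/mol apart, which counts as about the same. The endo para path and the endo meta path lie too close to name a winner. Now compare exo and endo within each pairing. For the para pair, the barrier in electronic energy above the separated molecules at ωB97M-V/def2-TZVP//B3LYP-D3(BJ)/def2-SVP in the gas phase on the endo para path, 24.0 kcal/mol, and that on the exo para path, 25.0 kcal/mol, are about the same. For the meta pair, the barrier in electronic energy above the separated molecules at ωB97M-V/def2-TZVP//B3LYP-D3(BJ)/def2-SVP in the gas phase on the exo meta path, 26.0 kcal/mol, is higher than that on the endo meta path, 24.9 kcal/mol.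

What differs between the four transition states? Ask about the new bonds on the exo paths. C4-C8 is further along than C6-C1 at the transition state of the exo meta path. At the transition state of the exo para path, C6-C8 is further along than C4-C1. On the endo paths, look at the lengths. C4-C8 at the transition state of the endo meta path, 2.09 Å, is shorter than C6-C1, 2.35 Å. C6-C8 at the transition state of the endo para path, 2.12 Å, is shorter than C4-C1, 2.36 Å.

Where does each saddle point stand along its own path? For the exo pair, the transition state of the exo meta path is central, and the transition state of the exo para path is central. For the endo pair, the transition state of the endo meta path is early, and the transition state of the endo para path is early.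

And what about the products? In rising order of the reaction energy in electronic energy between the separate, relaxed molecules of the two sides at ωB97M-V/def2-TZVP//B3LYP-D3(BJ)/def2-SVP in the gas phase: the endo para path, -38.4 kcal/mol, and the endo meta path, -38.0 kcal/mol, and the exo meta path, -38.0 kcal/mol, and the exo para path, -37.8 kcal/mol, about the same.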